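`C[C:8]1=[CH:13][CH:2]=[C:4](C(F)(F)F)[CH2:12][CH2:5]1.[CH:10]#[CH:1]`

Two bonds have to be made, H12-C10 and H5-C1, and two have to be broken, H12-C12 and C5-H5, in the reaction as drawn: `C[C:8]1=[CH:13][CH:2]=[C:4](C(F)(F)F)[CH2:12][CH2:5]1.[CH:10]#[CH:1]>>C[c:8]1[cH:13][cH:2][c:4](C(F)(F)F)[cH:12][cH:5]1.[CH2:10]=[CH2:1]`. As drawn, from left to right, this step is a transfer of two hydrogens from a cyclohexadiene to an alkyne, drawn as one step. The cyclohexadiene `C[C:8]1=[CH:13][CH:2]=[C:4](C(F)(F)F)[CH2:12][CH2:5]1` is a ring of six carbons, running C8, C13, C2, C4, C12, C5 and back to C8. The methyl group stands on C8 and the trifluoromethyl group on C4, and the ring as drawn has its double bonds at C8-C13 and C2-C4. C12 and C5 are neighbours, each carrying two hydrogens as drawn; of these, H12 on C12 and H5 on C5 are the two that move. The alkyne `[CH:10]#[CH:1]` has C10 and C1, joined by a triple bond, with one hydrogen on each. On the right stand `C[c:8]1[cH:13][cH:2][c:4](C(F)(F)F)[cH:12][cH:5]1`, the same ring with its methyl and trifluoromethyl groups but with all its ring bonds now aromatic, and `[CH2:10]=[CH2:1]`, in which C10-C1 is a double bond and C10 carries the former H12 and C1 carries the former H5.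

What the structures leave open is the height of the barrier, the position of the transition state on the path and the timing of the four bonds. What follows is electronic energy at B3LYP-D3(BJ)/def2-SVP in the gas phase, with each barrier counted from the complex of the two partners, wherever nothing else is named. By bond order is meant the Wiberg bond order in the IAO basis, by charge the IAO charge.

Take H12 and H5, each with its ring carbon and its alkyne carbon. 7% of the way along the stretch of the path in which the bonds change, the electronic energy at B3LYP-D3(BJ)/def2-SVP in the gas phase lies 13.9 kcal/mol above the complex of the two partners; H12-C10 measures 1.88 Å (bond order 0.06), H5-C1 measures 1.90 Å (0.06), H12-C12 measures 1.10 Å (0.87), C5-H5 measures 1.10 Å (0.88).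

Where on the path does the transition state lie? The transition state is reached at 49% of the stretch of the path in which the bonds change. The calculation places the saddle point at a barrier of 27.1 kcal/mol at B3LYP-D3(BJ)/def2-SVP in the gas phase, in electronic energy, above the complex of the two partners. Evaluated on the same geometry, the saddle point has a barrier of 36.0 kcal/mol at ωB97M-V/def2-TZVP//B3LYP-D3(BJ)/def2-SVP in the gas phase, in electronic energy, above the complex of the two partners.

How far have the four forming and breaking bonds come at that saddle point? The four forming and breaking bonds have made 35% of their change in bond order at the transition state, on average: by that measure (under 40% early, over 60% late) it is early; where it lies on the way, in per cent of the stretch, is another measure.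

Do H12-C10 and H5-C1 change one after the other or as a pair, and what of H12-C12 and C5-H5? Along the path H12-C10 and H5-C1 change together, and along the path H12-C12 and C5-H5 change together. Each of the four can also be placed on its own. H12-C10 reaches half of its change at 56% of the stretch of the path in which the bonds change, and H5-C1 reaches half of its change at 56% of that stretch. H12-C12 reaches half of its change at 55% of that stretch, and C5-H5 reaches half of its change at 56% of that stretch. The path runs in one stage.

Look again at H12 and H5 and at their four bonds. 97% of the way along the stretch of the path in which the bonds change, the electronic energy at B3LYP-D3(BJ)/def2-SVP in the gas phase lies 28.5 kcal/mol below the complex of the two partners; H12-C10 measures 1.08 Å (bond order 0.89), H5-C1 measures 1.09 Å (0.90), H12-C12 measures 1.82 Å (0.05), C5-H5 measures 1.85 Å (0.05). At 97% of that stretch the path is not yet at its end: the energy there lies 22.3 kcal/mol above the minimum at the product end of the path. For the step as a whole, the calculation gives a reaction energy of -50.8 kcal/mol at B3LYP-D3(BJ)/def2-SVP in the gas phase, in electronic energy, between the minima at the two ends of the path.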